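Take the reaction as drawn, `[BH3-:4][NH3+:5].C/[N:8]=[CH:3]/c1ccco1>>[BH2:4][NH2:5].C[NH:8][CH2:3]c1ccco1`, and look at what sits on each reacting atom. On the left you have two partners. In `[BH3-:4][NH3+:5]` the boron atom B4 carries three hydrogens, one of them named H4, and the nitrogen atom N5 also carries three, one of them named H5. Boron bears a formal negative charge and nitrogen a formal positive one. What about the other partner? In the imine `C/[N:8]=[CH:3]/c1ccco1`, N8 carries a methyl group, C3 carries one hydrogen and a furan ring, and C3 and N8 are joined by a double bond. The furan is a five-membered ring with one oxygen. C3 is attached to the ring carbon next to that oxygen.

Now you turn to the right side of the arrow. What has happened to the imine? The former H4 stands on C3 and the former H5 stands on N8, so the imine has become the secondary amine `CNCc1ccco1`. And the boron partner? B4 and N5 each carry two hydrogens in `[BH2:4][NH2:5]`, with no formal charges drawn, and they stay bonded to each other on both sides of the arrow. Where does each hydrogen come from? The one that ends on carbon comes from boron, and the one that ends on the imine nitrogen comes from the other nitrogen. How many bonds are made and broken? Two form and two break, and all four of them are bonds to H4 or H5. The methyl group and the furan ring keep their places. So you have one step that carries two hydrogens from one partner to the other. How high is its saddle point?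

Energies are electronic, at B3LYP-D3(BJ)/def2-SVP; the barrier is counted from the complex of the two partners; each number in a solvent rests on single points at the gas-phase geometries and is set against the gas phase; 0.5 kcal/mol or less counts as about the same. For this step the calculation finds a barrier of 19.8 kcal/mol in the gas phase. With the conductor-like model, acetonitrile raises the barrier by 4.6 kcal/mol; toluene raises it by 2.6 kcal/mol. With SMD, acetonitrile raises the barrier by 5.1 kcal/mol; toluene raises it by 2.9 kcal/mol. For each solvent the two continuum models, the conductor-like one and SMD, give barriers within 0.5 kcal/mol of each other. By charge is meant the IAO charge. The named atoms are the boron B4 and nitrogen N5 of the boron partner, their hydrogens H4 and H5, and the carbon C3 and nitrogen N8 of the imine; H4-C3 and H5-N8 form, B4-H4 and H5-N5 break, and C3-N8 drops to a single bond. Signs aside, the named atoms bear about as much charge at the transition state as at the reactant end of the path. Take 100 steps computed alike whose named atoms bear about as much charge, signs aside, at the transition state: acetonitrile in the conductor-like model lowers the barrier in 51 of them, leaves it about the same in 33 and raises it in 16; this step is among the 16 with the higher barrier; in SMD acetonitrile raises this step's barrier.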